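I read the groups off the drawing first: `CCCc1ccc[c:9]([N:7]=[N+:4]=[N-:8])[n:6]1>>CCCc1ccc[c:9]2[n:7][n:4][n:8][n:6]12`. C9 carries the azide group through N7, and N8 is its far end. N6 is the ring nitrogen beside C9. The carbon on the other side of N6 carries the propyl group. N6-N8 is the one new bond, so a ring closes. No bond breaks. The product has a five-membered ring fused to the six-membered pyridine ring.

The step drawn here, read from left to right, is an azide-tetrazole ring closure.

Now the climb. The forecaster reasoned that bending the azide group and bringing N8 up to N6 would be the main cost. It reasoned that the pyridine ring would also give up some stabilisation as the lone pair on N6 enters the new bond. It expected the azide group to turn toward N6 first, and that turn would add a little from the lowest reactant minimum. The forecaster concluded with one figure for the climb.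

Then the end point. The forecaster reasoned that the new ring and the strong new nitrogen-nitrogen bond would pay for the closure. It thought the azide group's own stabilisation and part of the pyridine's would be lost. The propyl group was thought to erode the preference for the product. The gas phase should offer the more polar product no help. It expected the closure to end downhill.

I need numbers now. The setting, unless another is named: electronic energy, ωB97M-V/def2-TZVP//B3LYP-D3(BJ)/def2-SVP, the gas phase, with a barrier measured from the reactant at its lowest located minimum.

The calculation arrives at a barrier that comes to 20.0 kcal/mol above the reactant at its lowest located minimum, in electronic energy at ωB97M-V/def2-TZVP//B3LYP-D3(BJ)/def2-SVP in the gas phase. The blind forecast of 23.0 kcal/mol for the barrier in electronic energy above the reactant at its lowest located minimum at ωB97M-V/def2-TZVP//B3LYP-D3(BJ)/def2-SVP in the gas phase turned out 3.0 kcal/mol too high.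

I move on to other kinds of energy. Zero-point energy comes in, and I have a barrier that comes to 19.5 kcal/mol above the reactant at its lowest located minimum, in electronic energy with zero-point energy at ωB97M-V/def2-TZVP//B3LYP-D3(BJ)/def2-SVP in the gas phase. Enthalpy gives a barrier that comes to 18.9 kcal/mol above the reactant at its lowest located minimum, in enthalpy at ωB97M-V/def2-TZVP//B3LYP-D3(BJ)/def2-SVP in the gas phase. Harmonic free energy gives a barrier that comes to 20.7 kcal/mol above the reactant at its lowest located minimum, in free energy (harmonic, 1 atm) at ωB97M-V/def2-TZVP//B3LYP-D3(BJ)/def2-SVP in the gas phase.

The low modes are next. In the treatment after Grimme, each vibration's entropy lies between that of a harmonic oscillator and that of a free rotor, the softer vibration standing closer to the rotor, while zero-point energy and enthalpy stay harmonic. This treatment gives a barrier that comes to 20.3 kcal/mol above the reactant at its lowest located minimum, in free energy (low modes after Grimme, 1 atm) at ωB97M-V/def2-TZVP//B3LYP-D3(BJ)/def2-SVP in the gas phase.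

I change the standard state. The harmonic treatment now gives a barrier that comes to 20.7 kcal/mol above the reactant at its lowest located minimum, in free energy (harmonic, 1 M) at ωB97M-V/def2-TZVP//B3LYP-D3(BJ)/def2-SVP in the gas phase. The treatment after Grimme gives a barrier that comes to 20.3 kcal/mol above the reactant at its lowest located minimum, in free energy (low modes after Grimme, 1 M) at ωB97M-V/def2-TZVP//B3LYP-D3(BJ)/def2-SVP in the gas phase.

I keep the geometries and change the level. Level after level on the same structures (the saddle point and the minima on both sides, from B3LYP-D3(BJ)/def2-SVP), the barrier in electronic energy above the reactant at its lowest located minimum in the gas phase reads 20.0 kcal/mol at B3LYP-D3(BJ)/def2-SVP, 22.0 kcal/mol at M06-2X/6-311+G(d,p), 23.2 kcal/mol at M06-2X/def2-TZVP, 20.4 kcal/mol at PBE0-D3(BJ)/def2-SVP and 20.0 kcal/mol at ωB97M-V/def2-TZVP.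

I take the shifts in turn. Set against B3LYP-D3(BJ)/def2-SVP, M06-2X/6-311+G(d,p)//B3LYP-D3(BJ)/def2-SVP raises the barrier, counted from the reactant at its lowest located minimum, by 2.0 kcal/mol; both barriers are in electronic energy in the gas phase. Next, set against B3LYP-D3(BJ)/def2-SVP, M06-2X/def2-TZVP//B3LYP-D3(BJ)/def2-SVP raises the barrier, counted from the reactant at its lowest located minimum, by 3.2 kcal/mol; both barriers are in electronic energy in the gas phase. And set against B3LYP-D3(BJ)/def2-SVP, PBE0-D3(BJ)/def2-SVP//B3LYP-D3(BJ)/def2-SVP moves the barrier, counted from the reactant at its lowest located minimum, by 0.4 kcal/mol: the two values count as about the same; both barriers are in electronic energy in the gas phase.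

I finish where the step leads. The closure ends with a reaction energy that comes to -5.8 kcal/mol between the minima at the two ends of the path, in electronic energy at ωB97M-V/def2-TZVP//B3LYP-D3(BJ)/def2-SVP in the gas phase. The geometry's own level shows a reaction energy that comes to -0.4 kcal/mol between the minima at the two ends of the path, in electronic energy at B3LYP-D3(BJ)/def2-SVP in the gas phase. The calculation also has a reaction energy that comes to -5.9 kcal/mol between the reactant and the product, each at its lowest located minimum, in electronic energy at ωB97M-V/def2-TZVP//B3LYP-D3(BJ)/def2-SVP in the gas phase. The blind forecast of -4.0 kcal/mol for the reaction energy in electronic energy between the reactant and the product, each at its lowest located minimum at ωB97M-V/def2-TZVP//B3LYP-D3(BJ)/def2-SVP in the gas phase turned out 1.9 kcal/mol too high, which counts as a hit.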